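In `C[S:4][O:7][C@H:2](c1ccccn1)[C:1]#[CH:6]>>C[S@:4]([CH:6]=[C:1]=[CH:2]c1ccccn1)=[O:7]`, the bond C6-S4 has to form and the bond C2-O7 has to break. As drawn, from left to right, this step is a [2,3]-sigmatropic rearrangement of a propargylic sulfenate to an allenyl sulfoxide. In the reactant, S4 carries a methyl group and is bonded to O7, while O7 is bonded to C2, which also carries the pyridine ring and the alkyne carbon C1; C1 is triple-bonded to the terminal carbon C6. In the product, S4 is bonded to C6, and C6, C1 and C2 form the allene unit. From one side of the drawing to the other, C1-C2 rises to a double bond and O7-S4 rises to a double bond, while C6-C1 goes from a triple bond to a double bond. At the transition state the reacting atoms form a ring of five atoms.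

How high is that saddle point, in what kind of energy, and counted from where? A discussion that quotes one number for this step has to settle all three questions. Unless something else is named, barriers are counted from the reactant at its lowest located minimum and given in electronic energy, in the gas phase, at ωB97M-V/def2-TZVP//B3LYP-D3(BJ)/def2-SVP. On this footing, the step has a barrier of 22.3 kcal/mol at ωB97M-V/def2-TZVP//B3LYP-D3(BJ)/def2-SVP in the gas phase, in electronic energy, above the reactant at its lowest located minimum.

The kinds of energy can now be taken in turn. With zero-point energy included, the step has a barrier of 20.9 kcal/mol at ωB97M-V/def2-TZVP//B3LYP-D3(BJ)/def2-SVP in the gas phase, in electronic energy with zero-point energy, above the reactant at its lowest located minimum. The enthalpy comes next, and the step has a barrier of 20.7 kcal/mol at ωB97M-V/def2-TZVP//B3LYP-D3(BJ)/def2-SVP in the gas phase, in enthalpy, above the reactant at its lowest located minimum. Going from electronic energy to enthalpy at B3LYP-D3(BJ)/def2-SVP in the gas phase lowers the barrier, counted from the reactant at its lowest located minimum, by 1.6 kcal/mol.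

The free energy of activation is the difference in Gibbs free energy between the transition state and the starting minimum, the quantity that enters the rate constant in transition-state theory. For this saddle point the calculation gives a barrier of 22.0 kcal/mol at ωB97M-V/def2-TZVP//B3LYP-D3(BJ)/def2-SVP in the gas phase, in free energy (harmonic, 1 atm), above the reactant at its lowest located minimum. Going from electronic energy to free energy (harmonic, 1 atm) at B3LYP-D3(BJ)/def2-SVP in the gas phase moves the barrier, counted from the reactant at its lowest located minimum, by 0.3 kcal/mol: the two values count as about the same. With the low modes treated separately, the step has a barrier of 21.5 kcal/mol at ωB97M-V/def2-TZVP//B3LYP-D3(BJ)/def2-SVP in the gas phase, in free energy (low modes after Grimme, 1 atm), above the reactant at its lowest located minimum. The standard state is the remaining choice. Under the other standard state, the harmonic treatment gives a barrier of 22.0 kcal/mol at ωB97M-V/def2-TZVP//B3LYP-D3(BJ)/def2-SVP in the gas phase, in free energy (harmonic, 1 M), above the reactant at its lowest located minimum, and the low-mode treatment gives a barrier of 21.5 kcal/mol at ωB97M-V/def2-TZVP//B3LYP-D3(BJ)/def2-SVP in the gas phase, in free energy (low modes after Grimme, 1 M), above the reactant at its lowest located minimum.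

From where is the climb counted? The path has a starting point of its own, and the count from it comes to a barrier of 21.8 kcal/mol at ωB97M-V/def2-TZVP//B3LYP-D3(BJ)/def2-SVP in the gas phase, in electronic energy, above the minimum at the reactant end of the path.

Where does the step lead? The step has a reaction energy of 0.2 kcal/mol at B3LYP-D3(BJ)/def2-SVP in the gas phase, in electronic energy, between the minima at the two ends of the path. The same step carries a reaction energy of -6.8 kcal/mol at ωB97M-V/def2-TZVP//B3LYP-D3(BJ)/def2-SVP in the gas phase, in electronic energy, between the minima at the two ends of the path.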